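Student: What happens when this aryl azide meets this alkene, and how high is the climb?

Tutor: Begin with the drawing and with what sits on each reacting atom: `O=[N+]([O-])c1ccc([N:1]=[N+:7]=[N-:2])cc1.CC(=O)[C:6](C)=[CH2:8]>>CC(=O)[C@:6]1(C)[N:2]=[N:7][N:1](c2ccc([N+](=O)[O-])cc2)[CH2:8]1`. Partner A is `[N-:2]=[N+:7]=[N:1]c1ccc([N+](=O)[O-])cc1`, which bears N1, N2 and N7, and partner B is `[CH2:8]=[C:6](C)C(C)=O`, which bears C6 and C8. N1 carries the nitrophenyl ring, N7 stands in the middle of the azide chain, and N2 is its open end. C6 carries a methyl group and an acetyl group, while C8 is a methylene end.

The step drawn here, read from left to right, is a 1,3-dipolar cycloaddition of an azide to an alkene.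

Two bonds form, N1-C8 and N2-C6, and the product holds a ring of five atoms. C8-C6 drops to a single bond, and N1-N7 drops to a single bond. One matter of terms: by bond order is meant the Wiberg bond order in the IAO basis, by charge the IAO charge, at B3LYP-D3(BJ)/def2-SVP.

What would one expect from these structures alone? The forecaster reasoned that the nitrophenyl group would drain the azide and that the acetyl group would drain the alkene. The forecaster concluded that both partners would be electron-poor, with neither frontier-orbital pairing strongly matched. The forecaster guessed its barrier from that mismatch. The forecaster reasoned that N2-C6 would stay long at the saddle point because C6 carried both the methyl and the acetyl group. The forecaster argued that N1-C8 would tighten readily at the methylene end. The forecaster concluded that N1-C8 would be the shorter bond and clearly the further developed in bond order.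

Now the saddle point itself. The path runs in one stage. The optimised structure at the top has lengths of 2.11 Å for N1-C8 and 2.24 Å for N2-C6 at the transition state. The forecast of 2.05 Å for N1-C8 turned out 0.06 Å too short, which counts as a hit. As to the bond at C6, the forecast of 2.38 Å for N2-C6 turned out 0.14 Å too long, which counts as a hit.

How far have these bonds come? The calculation finds an N1-C8 bond order of 0.34 and an N2-C6 bond order of 0.29. The bonds that must give way show a C8-C6 bond order of 1.50 and an N1-N7 bond order of 1.38. In terms of progress, N1-C8 stands at 36% of its change in bond order, and N2-C6 stands at 30% of its change in bond order. The blind forecast that N1-C8 would be further along than N2-C6 at the transition state has the numbers leaning in its favour: they put N1-C8 ahead, though not by enough on every measure for a firm call. The pair shows a synchronicity of 0.92 at the transition state. The two forming bonds have made 33% of their change in bond order on average at the transition state, and this is an early transition state.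

Which partner gives electrons on the way up? Partner B has given up 0.05 e of charge at the transition state, and partner A has taken up 0.05 e of charge at the transition state. On the orbital side, the gap from the HOMO of partner B to the LUMO of partner A at B3LYP-D3(BJ)/def2-SVP, 4.1 eV, is smaller than the gap from the HOMO of partner A to the LUMO of partner B at B3LYP-D3(BJ)/def2-SVP, 5.6 eV.

How high is the top, then? What follows is electronic energy at ωB97M-V/def2-TZVP on geometries from B3LYP-D3(BJ)/def2-SVP in the gas phase, with each barrier counted from the complex of the two partners, wherever nothing else is named. The calculation gives a 22.7 kcal/mol barrier at ωB97M-V/def2-TZVP//B3LYP-D3(BJ)/def2-SVP in the gas phase, in electronic energy, above the complex of the two partners. The blind forecast of 20.0 kcal/mol for the barrier in electronic energy above the complex of the two partners at ωB97M-V/def2-TZVP//B3LYP-D3(BJ)/def2-SVP in the gas phase turned out 2.7 kcal/mol too low.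

What does it cost to bend each partner into shape? The electronic distortion energy of partner B at B3LYP-D3(BJ)/def2-SVP in the gas phase, 7.6 kcal/mol, is smaller than that of partner A, 19.5 kcal/mol. Against that cost stands an electronic interaction energy of -15.6 kcal/mol between the two distorted partners at the transition state at B3LYP-D3(BJ)/def2-SVP in the gas phase.

And where does the step end? The path closes with a -26.5 kcal/mol reaction energy at ωB97M-V/def2-TZVP//B3LYP-D3(BJ)/def2-SVP in the gas phase, in electronic energy, between the minima at the two ends of the path.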